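The bonds that form and break are those of this step: `[RhH2+:3]<-1<-2(<-[CH:1](=[CH2:5]2)CN(C)[C@@H](Cn2c(nc3ccccc32)S)C)(<-[OH]C)<-[P:4](c2ccccc2)(CC[P:6]1(c1ccccc1)c1ccccc1)c1ccccc1>>[RhH+:3]<-1(<-[OH]C)([C@@H:1]([CH3:5])CN(C)[C@H](C)Cn2c3ccccc3nc2S)<-[P:4](c2ccccc2)(c2ccccc2)CC[P:6]1(c1ccccc1)c1ccccc1`. C5-H3 forms, and Rh3-H3 and Rh3-C5 pass into an agostic contact. What happens here is a hydride shift from a cationic rhodium dihydride to the end carbon of a bound alkene. Read from the drawing, Rh3 holds H3 and a further hydride, and it holds the alkene side-on through C1 and C5. Behind geometries and energies stands OrbMol v2, which is a neural network potential. C5 is the terminal methylene carbon, while C1 carries a side chain in which a tertiary amine leads on to a benzimidazole ring bearing a thiol group. The ligands on Rh3 at the start include bis(diphenylphosphino)ethane and methanol. P4 and P6 close a ring with Rh3 through a bridge of methylene carbons. In the end structure C5 is a methyl group, and C1 stays on Rh3 as a stereogenic alkyl carbon.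

The drawing leaves two matters open. How does the alkene sit against the hydride before the shift? At the start the alkene is already lined up with the bond from Rh3 to H3. Does H3 leave the metal altogether once it reaches C5? It is not drawn, but at the end H3 and C5 are still held by Rh3, an agostic contact.

The atoms that move come first in the geometries. At the saddle point Rh3-H3 comes to 1.62 Å; it is 1.58 Å in the first minimum and 1.83 Å in the second minimum. At the transition state Rh3-C5 comes to 2.25 Å; it is 2.30 Å in the first minimum and 2.31 Å in the second minimum. C5-H3 is 1.20 Å in the second minimum. No length is given for C5-H3 in the transition structure, where the method is less certain. The carbon skeleton and the angle at the metal follow. C1-C5 is 1.37 Å in the first minimum, 1.42 Å in the transition state and 1.49 Å in the second minimum. The angle C1-Rh3-H3 reads about 80° at the saddle point, against about 105° in the first minimum and 70° in the second minimum. The remaining contacts around the metal complete the picture. Rh3-C1 passes from 2.16 Å at the transition state to 2.07 Å in the second minimum. In the first minimum Rh3-P6 is 2.38 Å, at the transition state 2.34 Å, in the second minimum 2.25 Å. Rh3-P4 stands at 2.31 Å in the transition structure, against 2.25 Å in the first minimum and 2.36 Å in the second minimum.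

The energies belong to the same stationary points. OrbMol v2 aims to copy ωB97M-V/def2-TZVPD, and a small network taught at this level on similar steps corrected the electronic energies. Zero-point energy is not part of the electronic energies, and a hydrogen moves in this step. Gas-phase electronic energy is meant, counted from the first minimum. The profile opens with a climb of 4.6 kcal/mol to the saddle point. The path was followed from a single starting conformer. The end minus the start comes to 0.4 kcal/mol, and the two count as level.

The account has its limits. One arrangement of the ligands was computed. The whole is a cation with one charge, treated without a counterion. The remaining steps of the cycle were not calculated.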